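`N#CC[C:3]1=[CH:8][CH2:4][O:6][S@:9](=O)[CH2:1]1`

A cyanomethyl group sits on the ring carbon C3 of the sultine, and its alkene partner C8 bears one hydrogen. The methylene carbon C1 joins C3 to the sulfur atom S9, while the methylene carbon C4 joins C8 to the ring oxygen O6. The reaction as drawn is `N#CC[C:3]1=[CH:8][CH2:4][O:6][S@:9](=O)[CH2:1]1>>N#CC[C:3]([CH:8]=[CH2:4])=[CH2:1].O=[S:9]=[O:6]`. As drawn, from left to right, this step is a retro-hetero-Diels-Alder loss of sulfur dioxide from a sultine to a diene.

The reactant is a single six-membered ring of four carbons, one oxygen and one sulfur. S9 is a drawn stereocentre, bonded to C1, to O6 and to an oxygen outside the ring. The product side holds two separate molecules. One is an open-chain diene with the carbon chain C1, C3, C8, C4, in which C1 and C4 are the terminal carbons. The other is sulfur dioxide, a triatomic molecule of S9, O6 and the former exocyclic oxygen. The two bonds that join these fragments in the ring, C1-S9 and C4-O6, break. C1-C3 rises to a double bond, and C8-C4 rises to a double bond. C3-C8 drops to a single bond. O6-S9 rises to a double bond.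

The energies are electronic, in the gas phase; each reaction energy is taken between the separate, relaxed molecules of the two sides; the geometries come from B3LYP-D3(BJ)/def2-SVP and stay the same at both levels. From B3LYP-D3(BJ)/def2-SVP to B3LYP-D3(BJ)/def2-TZVP this step's reaction energy goes from 14.7 kcal/mol to 4.6 kcal/mol, a shift of -10.1 kcal/mol. Over 326 counted steps of this class, shifts run from -11.6 kcal/mol to -10.1 kcal/mol in eight cases of ten, with a median of -10.8 kcal/mol; among those counted, this step lies at the upper end of that span. For a further step of this class, take 10.8 kcal/mol off the value at B3LYP-D3(BJ)/def2-SVP, and the result estimates its reaction energy at B3LYP-D3(BJ)/def2-TZVP, usually to within 0.8 kcal/mol, that span's farthest reach from its median; it is the shift's spread that the margin measures: how near either level comes to the true value is another matter. On this step: 14.7 kcal/mol less 10.8 kcal/mol gives 3.9 kcal/mol; the calculation at B3LYP-D3(BJ)/def2-TZVP has 4.6 kcal/mol; 0.7 kcal/mol apart, inside the margin.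

How often such an estimate holds was counted on some computed cases of the class; for further cases it may hold less often.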